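`C[C@H:2]1[CH:8]=[C:4](c2cccc(Cl)c2)[CH2:6][N:1]=[N:5]1`

A: C2 carries a methyl group, C4 carries a chlorophenyl group, and C6 is a methylene carbon. C2 is bonded to the ring nitrogen N5, C6 is bonded to the ring nitrogen N1, and those two nitrogens are doubly bonded to each other. C8 stands between C2 and C4 and is doubly bonded to C4.

B: Write out the whole step.

A: `C[C@H:2]1[CH:8]=[C:4](c2cccc(Cl)c2)[CH2:6][N:1]=[N:5]1>>C/[CH:2]=[CH:8]\[C:4](c1cccc(Cl)c1)=[CH2:6].[N:1]#[N:5]`

B: Which bonds must change?

A: C2-N5 and C6-N1 break. C2-C8 and C4-C6 each rise to a double bond, N1-N5 rises to a triple bond, and C8-C4 drops to a single bond.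

B: And what is the step called?

A: The step drawn here, read from left to right, is a retro-Diels-Alder loss of dinitrogen from a 3,6-dihydropyridazine to a diene.

B: What did the blind forecast reason from the structures alone about the energy of the whole step?

A: The forecaster reasoned that dinitrogen was an exceptionally stable small molecule. It reasoned that two sigma bonds to nitrogen were traded for a triple bond and a conjugated diene. The aryl group on C4 was thought to stabilise that diene further.

B: And the climb to the saddle point?

A: The forecaster argued that both breaking bonds were allylic and already weakened. The methyl group on C2 and the aryl group on C4 should stabilise the new double bonds as they build up.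

B: Now the calculation.

A: What follows is electronic energy at ωB97M-V/def2-TZVP on geometries from B3LYP-D3(BJ)/def2-SVP in the gas phase wherever nothing else is named, with each barrier counted from the reactant at its lowest located minimum. The saddle point lies at a barrier of 17.8 kcal/mol in electronic energy above the reactant at its lowest located minimum at ωB97M-V/def2-TZVP//B3LYP-D3(BJ)/def2-SVP in the gas phase.

B: And the forecast on that climb?

A: The blind forecast of 25.0 kcal/mol for the barrier in electronic energy above the reactant at its lowest located minimum at ωB97M-V/def2-TZVP//B3LYP-D3(BJ)/def2-SVP in the gas phase came out 7.2 kcal/mol too high.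

B: What do other levels give on the same structures?

A: Keeping the structures of the saddle point and of the minima on both sides as B3LYP-D3(BJ)/def2-SVP gave them, the barrier in electronic energy above the reactant at its lowest located minimum in the gas phase is 13.9 kcal/mol at B3LYP-D3(BJ)/def2-SVP, 16.3 kcal/mol at M06-2X/6-311+G(d,p), 19.9 kcal/mol at ωB97X-D/def2-SVP and 17.8 kcal/mol at ωB97M-V/def2-TZVP.

B: Set each against the level that produced the geometries.

A: Set against B3LYP-D3(BJ)/def2-SVP, M06-2X/6-311+G(d,p)//B3LYP-D3(BJ)/def2-SVP raises the barrier, counted from the reactant at its lowest located minimum, by 2.4 kcal/mol, both in electronic energy in the gas phase. Set against B3LYP-D3(BJ)/def2-SVP, ωB97X-D/def2-SVP//B3LYP-D3(BJ)/def2-SVP raises the barrier, counted from the reactant at its lowest located minimum, by 6.0 kcal/mol, both in electronic energy in the gas phase.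

B: Where does the step lead?

A: The path ends with a reaction energy of -36.2 kcal/mol in electronic energy between the minima at the two ends of the path at ωB97M-V/def2-TZVP//B3LYP-D3(BJ)/def2-SVP in the gas phase. Beside it stands a reaction energy of -31.5 kcal/mol in electronic energy between the minima at the two ends of the path at B3LYP-D3(BJ)/def2-SVP in the gas phase. The step also has a reaction energy of -33.3 kcal/mol in electronic energy between the separate, relaxed molecules of the two sides at ωB97M-V/def2-TZVP//B3LYP-D3(BJ)/def2-SVP in the gas phase. As for the overall energy, the blind forecast of -36.0 kcal/mol for the reaction energy in electronic energy between the separate, relaxed molecules of the two sides at ωB97M-V/def2-TZVP//B3LYP-D3(BJ)/def2-SVP in the gas phase came out 2.7 kcal/mol too low.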